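The bonds to be made and the bonds to be broken can all be read off the drawn reaction, and that is where we start: `C[Si](C)(C)[C:4]1=[CH:7][CH2:6]C[CH2:9]1>>C[Si](C)(C)[C:4]1=[CH:9]C[CH:6]=[CH:7]1.[H][H]`. As drawn, from left to right, this step is a loss of dihydrogen from a five-membered ring (a 1,4-elimination across the ring).

What has to be made? One bond: H6-H9 forms, between two hydrogens that start out on different carbons. What has to be broken? Two bonds: H6-C6 breaks and C9-H9 breaks. Is that all you need to track? Look at the carbons that lose those hydrogens and you will see that it is not. C6-C7 rises to a double bond, C4-C9 rises to a double bond, and C7-C4 drops to a single bond.

Now, what is each molecule? The reactant is a cyclopentene, a ring of five carbons with one double bond. Walk round that ring with me: C4, C7, C6, a methylene carbon that carries no label, C9, and back to C4. The double bond of the reactant is C7-C4. Where do the two departing hydrogens sit? H6 sits on C6 and H9 sits on C9. Each of these two carbons is a methylene group in the reactant, and each keeps its other hydrogen. The unlabelled methylene lies between them, bonded to both, and it stays a methylene in the product.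

What comes out at the right of the arrow? Two molecules: dihydrogen and a cyclopentadiene. The ring still has five carbons, and its two double bonds are C4-C9 and C6-C7, linked through the single bond C7-C4.

And what does this step carry at its reacting atoms? C4 bears a trimethylsilyl group, a silicon atom with three methyl groups, bonded directly to the ring, and it bears no hydrogen. That group stays on C4 on both sides of the arrow. C7 bears one hydrogen. C9 is bonded directly to C4, which puts the silicon-bearing carbon right next to the carbon that gives up H9. C6 is bonded to C7, and C7 stands between C6 and C4.

Energies are electronic, at B3LYP-D3(BJ)/def2-SVP in the gas phase, counted from the minimum at the reactant end of the path; how far a bond has come means the share made of its change in Wiberg bond order between the path's two ends. 60.5 kcal/mol up to the saddle point, +31.3 kcal/mol from end to end of the path. The saddle point has H6-H9 at 0.98 Å (bond order 0.49), H6-C6 at 1.58 Å (bond order 0.39) and C9-H9 at 1.57 Å (bond order 0.40). At the saddle point the three forming and breaking bonds have come 55% of their way on the mean; its class, 128 steps computed alike, has a median of 47%, with eight of ten from 45% to 55%: this step lies at the upper edge of that span, within a point of its end. Halved at the median of their reaction energies, +10.1 kcal/mol, these steps show a median of 45% at the saddle points of the less uphill half and of 48% in the other half: in this class the bonds have come less far at the saddle points of the less uphill steps; this step is of the more uphill half. Three classes, computed alike and ordered by their median reaction energies, each with that median and, behind it, the median of how far the bonds have come at its saddle points: a 1,3-dipolar cycloaddition of a nitrile oxide to an alkyne, 118 steps: -76.2 kcal/mol, 18%; a Claisen-type [3,3]-sigmatropic rearrangement of an allyl vinyl or allyl aryl ether, sulfide or amine, 2,117 steps: -16.3 kcal/mol, 44%; this step's class, 128 steps: +10.1 kcal/mol, 47%. A next step of this step's class has 8 points to allow for around the class's median: eight of ten or more of its steps keep within that; less far the less uphill that next step is.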